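The bonds that form and break in this case all lie at or beside one palladium centre, and the drawing sets them out: `[Pd:2]<-1([c:5]2c(cc([N+]([O-])=O)cc2)CN(C2CCN(CC2)C)C)(<-[CH2:4]=[CH2:6]1)([Br:3])<-[P:1](C1CCCCC1)(C1CCCCC1)C1CCCCC1>>[Pd:2]1(<-[P:1](C2CCCCC2)(C2CCCCC2)C2CCCCC2)([Br:3])<-[c:5]2(ccc([N+]([O-])=O)cc2CN(C2CCN(CC2)C)C)[CH2:4][CH2:6]1`

In the drawing C5-C4 forms while Pd2-C4 breaks and Pd2-C5 loosens. The step is the shift of an aryl carbon from palladium to a bound alkene. An arrow in the drawing shows a ligand atom that lends electrons to the metal, and neighbouring carbons with arrows are held side-on as one unit. The geometries and energies were computed with the neural network potential OrbMol v2.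

Read the start first. The ligands on Pd2 at the start include tricyclohexylphosphine and bromide. Pd2 also holds the aryl carbon C5 and, side-on, the ethene unit C4-C6. The aryl ring bears a nitro group para to C5. On the ring carbon ortho to C5, a methylene group leads to a tertiary amine nitrogen, which carries a methyl group and a piperidine ring methylated at its own nitrogen. The nitro group and the amine arm stay outside the drawn change. At the end, C4 and C6 form a saturated chain between C5 and Pd2, and the atoms Pd2, C5, C4 and C6 make up a four-membered ring.

The drawing leaves several matters open. Does C5 leave the metal once C4 has attached to it? C5 stays on Pd2 at the end in a looser hold, drawn as an arrow. Which atoms lie across the metal from each other, and does a second arrangement enter the account? On Pd2, C5 lies opposite Br3 at the start and C6 opposite P1 at the end, and no rearranged form was calculated. Must the alkene turn before the aryl carbon can shift? At the start the alkene already lies near the plane of the other ligands, and the cost of turning it from an upright form is not counted.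

The lengths then give the shape at the three points, beginning with the new bond. C5-C4 passes from 2.72 Å at the start to 1.93 Å in the transition structure and to 1.52 Å at the end. At the transition state Pd2-C4 is 2.31 Å; it is 2.42 Å at the start and 2.76 Å at the end. The hold of the aryl carbon on the metal comes next. At the start Pd2-C5 is 2.02 Å, at the transition state 2.13 Å. The former alkene unit has its own account. C6-C4 is 1.35 Å at the start, 1.42 Å at the saddle and 1.52 Å at the end. Pd2-C6 is 2.08 Å at the saddle point and 2.03 Å at the end. What happens to the ligands that remain on the metal throughout? Pd2-P1 runs from 2.33 Å at the start to 2.40 Å at the saddle point and to 2.46 Å at the end. Pd2-Br3 is 2.54 Å at the start, 2.49 Å in the transition state and 2.44 Å at the end. At the saddle point the angle P1-Pd2-Br3 comes to 93°; it is 91° at the start and 94° at the end.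

With the shape read, the energies remain. OrbMol v2 was fitted to ωB97M-V/def2-TZVPD; a small network trained at that level on like steps corrected its electronic energies. What does the passage cost, and where does the end stand against the start? Gas-phase electronic energy is meant, counted from the first minimum. The path crosses a saddle point 15.2 kcal/mol above the start. The barrier rests on a single initial conformer. End minus start comes to -0.6 kcal/mol, and the two count as level.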